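In `Clc1cc[c:1]([N+:7]#[C-:4])cc1>>Clc1cc[c:1]([C:4]#[N:7])cc1` you have one bond to make, C1-C4, and one bond to break, C1-N7. Keep those two in front of you and read the drawing atom by atom.

What stands on the left of the arrow? You see a six-membered carbon ring with a chlorine on one carbon and, para to that carbon, the ring carbon C1, which carries N7. N7 has two neighbours, C1 and C4, and bears a formal plus charge. C4 has N7 as its only neighbour and bears a formal minus charge. That is the isocyanide `[C-]#[N+]c1ccc(Cl)cc1`.

And on the right? C1 now carries C4. C4 has two neighbours, C1 and N7, while N7 has C4 as its only neighbour, and no atom bears a formal charge. That is the nitrile `N#Cc1ccc(Cl)cc1`.

How many molecules take part? You find one on each side of the arrow. Count the atoms and you get the same set on both sides, so the two structures are isomers. Now ask what stays put. The chlorine stays on its carbon, the four ring hydrogens stay on theirs, the six-membered ring stays closed, and a carbon-nitrogen triple bond is drawn on both sides.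

So what does the step ask of the molecule? The ring carbon C1 has to exchange one neighbour for another: it lets go of N7 and takes C4, an atom that is already joined to N7. The two-atom group is attached through N7 on the left and through C4 on the right, so it ends up turned round on the ring. All of the bond change sits at these three atoms.

How high is the pass between these two structures?

No structure was relaxed in a solvent: each number there rests on single points at the gas-phase geometries and is set against the gas phase; energies are electronic, at B3LYP-D3(BJ)/def2-SVP, the barrier counted from the minimum at the reactant end of the path; 0.5 kcal/mol or less counts as about the same. For this exchange at C1 the calculation gives a barrier of 42.0 kcal/mol in the gas phase. In acetonitrile the conductor-like model raises the barrier by 0.5 kcal/mol and SMD lowers it by 0.3 kcal/mol: both count as about the same as in the gas phase. In toluene the conductor-like model raises the barrier by 0.3 kcal/mol and SMD lowers it by 0.2 kcal/mol: both count as about the same as in the gas phase. Acetonitrile and toluene leave the barrier about where the other does, 0.2 kcal/mol apart, both in the conductor-like model. Charges are IAO charges. The labelled atoms are the ring carbon C1, the nitrogen N7 and the carbon C4, the end atom of the group in the reactant as drawn, and at them C1-C4 forms and C1-N7 breaks. Signs aside, the labelled atoms bear about as much charge at the transition state as at the reactant end of the path. Take 100 steps computed alike whose labelled atoms bear about as much charge, signs aside, at the transition state: acetonitrile in the conductor-like model lowers the barrier in 48 of them, leaves it about the same in 35 and raises it in 17; this step is among the 35 with about the same barrier; in SMD acetonitrile leaves this step's barrier about the same.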